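`C[BH-:7](C)[N+:3](C1CC1)=[CH2:9]`

The bonds to watch are H7-C9 and B7-H7, and this is the drawing they sit on: `C[BH-:7](C)[N+:3](C1CC1)=[CH2:9]>>C[B:7](C)[N:3](C1CC1)[CH3:9]`. The starting material is one molecule, with boron and nitrogen joined through B7-N3. Nitrogen N3 carries a formal plus charge and boron B7 a formal minus charge. N3 holds a cyclopropyl group, a three-membered carbon ring, and a double bond to C9, a methylene end with two hydrogens of its own. B7 holds two methyl groups and one hydrogen, H7. C9 and B7 are both bonded to N3, and H7 has to cross from one to the other. In the one step drawn, the H7-C9 bond forms, the B7-H7 bond breaks, and C9-N3 drops to a single bond. What is new in the product is a methyl group on N3, made from C9 and H7, and a boron B7 with no hydrogen on it; the formal charges on N3 and B7 are gone.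

We have computed 37 reactions of this reaction's class ourselves and counted them into a card (the numbers of one class's reactions, counted together); as drawn, each of them is a hydride shift from boron to carbon in the Lewis adduct of a borane and an imine; all of them start from the adduct of borane or dimethylborane and an imine of formaldehyde, and have their barrier counted from that adduct, not from the free reactants. At ωB97M-V/def2-TZVP//B3LYP-D3(BJ)/def2-SVP in the gas phase, all energies are electronic; a barrier counts from the minimum at the reactant end of the path. On the card the middle eight tenths of the barriers run from 22.3 kcal/mol to 27.5 kcal/mol, around a median of 25.5 kcal/mol. With each member left out in turn, the median of the others misses its barrier by 1.9 kcal/mol on the mean and comes within two kcal/mol for 68% of them. Without this reaction in the count the card's median, its estimate, is 25.4 kcal/mol. 26.7 kcal/mol is the barrier from this reaction's own calculation. That lies inside the span of the card's middle eight tenths. At 1.3 kcal/mol too low, the estimate's miss is smaller than the card's mean error of 1.9 kcal/mol. At the saddle point, in eight of ten of the card's reactions H7-C9 measures between 1.89 Å and 2.07 Å; the card's estimate is 1.96 Å, the calculated length 1.90 Å; in eight of ten of the card's reactions B7-H7 measures between 1.25 Å and 1.27 Å; the card's estimate is 1.26 Å, the calculated length 1.27 Å.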